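`Fc1cccc([N:1]=[N+:2]=[N-:9])c1.CO[CH:7]=[CH2:3]>>CO[C@@H:7]1[N:1](c2cccc(F)c2)[N:2]=[N:9][CH2:3]1`

`Fc1cccc([N:1]=[N+:2]=[N-:9])c1.N#CC[CH:7]=[CH2:3]>>N#CC[C@H:7]1[N:1](c2cccc(F)c2)[N:2]=[N:9][CH2:3]1`

As drawn, from left to right, either reaction is a 1,3-dipolar cycloaddition of an azide to an alkene.

The single change between the two drawings is the group on C7: a methoxy group, bound through its oxygen, in the methoxy member, and a cyanomethyl group in the cyanomethyl member, where a methylene carbon ties the cyano group to C7. The azide is the same in both: a benzene ring with fluorine meta to the azide chain. N1 is the nitrogen on the ring, N2 the central nitrogen with the formal plus charge, and N9 the terminal nitrogen with the formal minus charge. The alkene of the methoxy member is methyl vinyl ether, and that of the cyanomethyl member is allyl cyanide. In each, C7 and C3 are the two alkene carbons, and C3 is a bare methylene end. In both reactions two bonds form, N1-C7 and N9-C3. C7-C3 drops to a single bond, N1-N2 drops to a single bond, and no bond breaks as drawn. The changed group sits directly on C7, an atom that gains a bond, and next to C3. Each product is a five-membered ring of C7, N1, N2, N9 and C3, with a double bond between N2 and N9, the aryl group on N1 and no formal charges. C7 is a stereocentre in each product.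

The zero of both barriers is the separated molecules; gaps of 1.0 kcal/mol or less are left uncalled; no structure is optimised anew for either level: the geometries are those of B3LYP-D3(BJ)/def2-SVP; all barriers here are electronic energies in the gas phase. At B3LYP-D3(BJ)/def2-SVP the calculation gives 12.3 kcal/mol for the methoxy member and 12.0 kcal/mol for the cyanomethyl member; at 0.3 kcal/mol apart the two are too close to call. At ωB97M-V/def2-TZVP one finds a barrier of 19.4 kcal/mol for the methoxy member and of 18.3 kcal/mol for the cyanomethyl member: the two lie 1.1 kcal/mol apart, and the cyanomethyl member has the lower barrier. The barriers move by +7.1 kcal/mol for the methoxy member and by +6.3 kcal/mol for the cyanomethyl member between B3LYP-D3(BJ)/def2-SVP and ωB97M-V/def2-TZVP; with its sign, as the cyanomethyl member's barrier less the methoxy member's, the gap reads -0.3 kcal/mol and then -1.1 kcal/mol: a move of 0.8 kcal/mol. With 648 pairs of 640 reactions of this class counted, a single barrier moves by a median of 6.3 kcal/mol, the gap of a pair by a median of 0.4 kcal/mol, signs left aside; eight of ten gaps stay within 0.8 kcal/mol; the order that is called at B3LYP-D3(BJ)/def2-SVP, in 382 pairs, stands at ωB97M-V/def2-TZVP in 328, is turned round in none and is too close to call in 54; the count takes in this pair too. When a further pair of the class is taken up, the gap at ωB97M-V/def2-TZVP is usually found within 0.8 kcal/mol of the gap at B3LYP-D3(BJ)/def2-SVP; the barriers themselves move at least twice as far: 6.3 kcal/mol in the median against 0.4 kcal/mol; how true either level is lies outside these numbers. For this pair the gap's move is 0.8 kcal/mol: within the 0.8 kcal/mol that covers eight cases of ten; and an order that cannot be called at B3LYP-D3(BJ)/def2-SVP is called at ωB97M-V/def2-TZVP: the lower barrier is the cyanomethyl member's.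

How often such an estimate holds was counted on some computed cases of the class; for further cases it may hold less often.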